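A: Here is the step: `F[B:9](F)[CH2:1]/[CH:2]=[CH:7]/c1ccc(Cl)cc1>>F[B:9](F)[C@@H:7](c1ccc(Cl)cc1)[CH:2]=[CH2:1]`. At first sight the forecaster pictured the boron sliding along the allylic chain from one end to the other.

B: Which atoms change partners on the drawing?

A: In the reactant B9 sits on C1, the methylene end, and the double bond joins C2 to C7. C7 also carries the para-chlorophenyl ring. In the product B9 sits on C7, next to that ring, and the double bond stands at the C1 end, where a vinyl group has appeared. So B9-C7 forms, B9-C1 breaks, C1-C2 rises to a double bond and C2-C7 drops to a single bond. Boron keeps its two fluorines throughout.

The step drawn here, read from left to right, is a 1,3-borotropic shift of an allylboron compound.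

B: What did the forecaster make of the height of the barrier?

A: It reasoned from the two fluorines. It reasoned that their lone pairs would feed the empty orbital on boron and blunt its acidity. The forecaster concluded that this would raise the barrier. It also reasoned that the aryl ring on C7 would keep the barrier from becoming large.

B: And the position of the saddle point along the path?

A: The forecaster reasoned from the two ends of the step. It reasoned that the alkene would give up its conjugation with the aryl ring. The forecaster judged that this loss would outweigh the gain from placing boron on a benzylic carbon. The step should therefore be mildly uphill, and the transition state should lean toward the product.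

B: What would that mean for the two distances to boron?

A: The forecaster expected the forming bond B9-C7 to be the shorter of the two at the saddle point. It pictured a late transition state.

B: Now the optimised structures. Take B9-C7.

A: The calculation has B9-C7 measuring 1.58 Å at the product end of the path and B9-C7 measuring 1.81 Å at the transition state. The forecast of 2.05 Å for B9-C7 came out 0.24 Å too long.

B: And B9-C1, the bond that is lost?

A: The computed structures have B9-C1 measuring 1.57 Å at the reactant end of the path and B9-C1 measuring 1.87 Å at the transition state. The forecast of 2.20 Å for B9-C1 came out 0.33 Å too long.

B: Set the two side by side at the saddle point.

A: B9-C7 at the transition state, 1.81 Å, is shorter than B9-C1, 1.87 Å. Along the path the bonds change in one stage.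

B: How high does that saddle point stand?

A: What follows is free energy (low modes after Grimme, 1 atm) at ωB97M-V/def2-TZVP on geometries from B3LYP-D3(BJ)/def2-SVP in the gas phase wherever nothing else is named, with each barrier counted from the minimum at the reactant end of the path.

B: Then the climb itself.

A: On the geometries optimised at B3LYP-D3(BJ)/def2-SVP, the saddle point's and those of the minima on both sides, the barrier in free energy (low modes after Grimme, 1 atm) above the minimum at the reactant end of the path in the gas phase comes to 33.4 kcal/mol at B3LYP-D3(BJ)/def2-SVP, 30.8 kcal/mol at M06-2X/def2-TZVP, 32.5 kcal/mol at ωB97X-D/6-311+G(d,p), 30.9 kcal/mol at ωB97X-D/def2-SVP and 32.2 kcal/mol at ωB97M-V/def2-TZVP. The blind forecast of 18.0 kcal/mol for the barrier in free energy (low modes after Grimme, 1 atm) above the minimum at the reactant end of the path at ωB97M-V/def2-TZVP//B3LYP-D3(BJ)/def2-SVP in the gas phase came out 14.2 kcal/mol too low.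

B: What does a continuum around the molecule do to the barrier?

A: Going from the gas phase to the SMD (solvation model based on density) continuum model of acetonitrile at B3LYP-D3(BJ)/def2-SVP, in electronic energy, lowers the barrier, counted from the reactant at its lowest located minimum, by 1.5 kcal/mol.

B: And a second medium?

A: Going from the gas phase to the SMD (solvation model based on density) continuum model of toluene at B3LYP-D3(BJ)/def2-SVP, in electronic energy, moves the barrier, counted from the reactant at its lowest located minimum, by 0.5 kcal/mol, which counts as about the same.

B: What separates the two ends of the path?

A: The calculation has a reaction energy in free energy (low modes after Grimme, 1 atm) between the minima at the two ends of the path at ωB97M-V/def2-TZVP//B3LYP-D3(BJ)/def2-SVP in the gas phase that comes to 4.9 kcal/mol.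

B: Now the bonds themselves at the saddle point.

A: The bond orders are of Wiberg's kind, in the IAO basis and the charges are IAO charges, at B3LYP-D3(BJ)/def2-SVP. The two bonds to boron stand at a bond order of 0.53 for B9-C7 at the transition state and a bond order of 0.49 for B9-C1. The carbon chain has a bond order of 1.32 for C1-C2 and a bond order of 1.21 for C2-C7.

B: Where does the charge sit along the way?

A: The calculation has 0.74 e on B9 at the reactant end of the path, then 0.67 e on B9 at the transition state. The methylene end has -0.43 e on C1 at the reactant end of the path, then -0.35 e on C1 at the transition state. The carbon that bears the ring has -0.14 e on C7 at the reactant end of the path, then -0.22 e on C7 at the transition state.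

B: How far have the two bonds to boron come?

A: B9-C7 has made 56% of its change in bond order, and B9-C1 has made 50% of its change in bond order. On average the two forming and breaking bonds stand at 53% of their change in bond order.

B: What look does that give the transition state?

A: The blind forecast that the transition state would be late does not hold: this is a central transition state.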